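Start with what the forecaster had in hand, and what it lacked. It had the two drawn structures, the list of bonds that change, the method and the question. It had no energy, no length and no bond order from any calculation. You are in the same position for the next few minutes, so look at the drawings with me.

The reactant is `C=[C:4](C)[N+:8](/C([O-])=[N:7]/N)=[CH2:6]`. N8 bears a formal positive charge and is doubly bonded to the methylene carbon C6. The oxygen on the neighbouring carbon bears the formal negative charge, and that same carbon is doubly bonded to N7, which carries an amino group. The product is `C=[C:4](C)[N:7](N)C(=O)[N:8]=[CH2:6]`, and it is drawn with no formal charges at all. What has moved? The isopropenyl group, through its carbon C4. The N7-C4 bond forms. The C4-N8 bond breaks. The carbon between the two nitrogens stays where it is, so C4 passes from one nitrogen to the other across that one carbon.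

How did the forecaster get from here to a barrier? The forecaster reasoned that cancelling the separated charges should pull the barrier down. It reasoned that a migration through four centres should be costly in itself. The forecaster argued that C4 could be partly bonded to both nitrogens at once, and that this should keep the cost in a middle range.

And the geometry? The forecaster pictured C4 bridging the two nitrogens, with the old bond expected to be stretched and the new one expected to be the longer of the two. As for the position of the saddle point along the path, the forecaster concluded that it would be central.

Now the calculation, beginning with the geometry. At its start the path has a C4-N8 distance of 1.45 Å at the reactant end of the path. Where is this bond at the top? The optimised saddle point has a C4-N8 distance of 1.68 Å at the transition state. For this breaking bond, the forecast of 1.85 Å for C4-N8 came out 0.17 Å too long. Turn to the other nitrogen, where the same structure shows an N7-C4 distance of 1.83 Å. The forecast of 2.00 Å for N7-C4 came out 0.17 Å too long. Once the migration is complete, the path ends with an N7-C4 distance of 1.42 Å at the product end of the path.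

How far have the bonds changed by then? A word on definitions: bond orders are Wiberg bond orders in the IAO basis and charges are IAO charges, at B3LYP-D3(BJ)/def2-SVP. By that count, N7-C4 has covered 48% of the way to its product bond order at the transition state, and C4-N8 has covered 33% of the way to its product bond order. You can also take the two as a pair: on average the two forming and breaking bonds stand at 41% of their change in bond order. On where that puts the saddle point, the blind forecast that the transition state would be central holds: the saddle point is central.

That leaves the height of the climb. One convention before the number: what follows is electronic energy at ωB97M-V/def2-TZVP on geometries from B3LYP-D3(BJ)/def2-SVP in the gas phase wherever nothing else is named, with each barrier counted from the minimum at the reactant end of the path. The calculation finds a 36.4 kcal/mol barrier in electronic energy above the minimum at the reactant end of the path at ωB97M-V/def2-TZVP//B3LYP-D3(BJ)/def2-SVP in the gas phase. Against that number, the blind forecast of 25.0 kcal/mol for the barrier in electronic energy above the minimum at the reactant end of the path at ωB97M-V/def2-TZVP//B3LYP-D3(BJ)/def2-SVP in the gas phase came out 11.4 kcal/mol too low.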